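`C[C@@H]1[C@@H](C)[C@H:6]2[CH:3]=[N:7][C@:8]1(C)[N:9]=[N:4]2>>C[C@@H]1[C@@H](C)[CH:6]=[CH:3][N:7]=[C:8]1C.[N:4]#[N:9]`

`CS[C@H]1[C@H](C)[C@@:8]2(C)[N:7]=[CH:3][C@@H:6]1[N:4]=[N:9]2>>CS[C@H]1[C@H](C)[C:8](C)=[N:7][CH:3]=[CH:6]1.[N:4]#[N:9]`

Taken from left to right as drawn, each of the two reactions is a retro-Diels-Alder loss of dinitrogen from the bridged adduct of an azine and an alkene or allene.

A methylthio group in the methylthio member replaces one methyl group of the methyl member. On the left-hand side of each reaction stands a single bridged bicyclic molecule. Its bridgeheads are C6 and C8, and three two-atom bridges link them: C3 and N7, N4 and N9, and the two ring carbons that bear the substituents. On the right-hand side stand two molecules: dinitrogen, made up of N4 and N9, and a six-membered ring with N7 as its one nitrogen atom. In both members, C8-N9 and N4-C6 are gone on the right-hand side. N4-N9 rises to a triple bond, C6-C3 rises to a double bond and C8-N7 rises to a double bond, while C3-N7 drops to a single bond. The changed group stands on a ring carbon that is bonded to C6 on both sides of the reaction. This places the group next to an atom whose bonds change, and the carbon that carries it keeps its own bonds.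

Either member's reaction energy is a difference between the separate, relaxed molecules of the two sides: right-hand side less left-hand side; what is compared throughout is the electronic reaction energy in the gas phase; a difference of 1.0 kcal/mol or less is too close to call; above that, the lower reaction energy is the more negative or less positive one; structures are not part of the comparison: reactants and products are those optimised at B3LYP-D3(BJ)/def2-SVP for both levels.

At B3LYP-D3(BJ)/def2-SVP the methyl member shows a reaction energy of -31.5 kcal/mol, the methylthio member one of -32.7 kcal/mol; the two differ by 1.2 kcal/mol, with the methylthio member the lower.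

At B3LYP-D3(BJ)/def2-TZVP, -37.5 kcal/mol is computed as the reaction energy of the methyl member, -38.7 kcal/mol as that of the methylthio member: the methylthio member is lower in reaction energy by 1.2 kcal/mol.

On paper, the methylthio member's reaction forwards and the methyl member's backwards add up to an exchange, whose energy is the methylthio member's reaction energy less the methyl member's.

On going from B3LYP-D3(BJ)/def2-SVP to B3LYP-D3(BJ)/def2-TZVP the reaction energy of the methyl member shifts by -6.0 kcal/mol, the one of the methylthio member by -6.0 kcal/mol; the difference is -1.2 kcal/mol both times: unchanged to the tenth.

For 416 counted pairs from 385 reactions of the class, this change of level shifts a reaction energy by 5.7 kcal/mol and the difference within a pair by 0.2 kcal/mol, median sizes; in eight pairs out of ten the difference changes by at most 0.5 kcal/mol; 191 pairs can be ranked at B3LYP-D3(BJ)/def2-SVP, and at B3LYP-D3(BJ)/def2-TZVP the ranking is unchanged in 182, reversed in none and lost, as too close, in 9; this pair was itself counted for the class.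

For a pair of the class that was not counted, the difference at B3LYP-D3(BJ)/def2-TZVP can be put equal to the one at B3LYP-D3(BJ)/def2-SVP, a rule that is off by 0.5 kcal/mol or less eight times out of ten; the lower member stays the lower in 182 of 191 pairs that can be ranked; single reaction energies are shifted at least twice as much, 5.7 kcal/mol against 0.2 kcal/mol in the median; the 0.5 kcal/mol reflects how the differences scatter, not how accurate either level is.

In this pair the difference is the same to the tenth at both settings, within the rule's 0.5 kcal/mol; the methylthio member stays the lower member, at B3LYP-D3(BJ)/def2-SVP and at B3LYP-D3(BJ)/def2-TZVP.

How often such an estimate holds was counted on some computed cases of the class; for further cases it may hold less often.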